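Read from the drawn structures, the imine `C[CH2:9][N:2]=[C:6](C)C` carries two methyl groups on C6 and an ethyl group on N2, whose methylene carbon is C9. Its partner is formaldehyde, `[CH2:5]=[O:1]`, in which O1 is doubly bonded to the methylene carbon C5. The product `C[CH2:9][C:6](C)(C)[N:2]1[CH2:5][O:1]1` holds a three-membered ring of N2, O1 and C5, and the ethyl group now stands on C6. With labels the step is `C[C:6](C)=[N:2][CH2:9]C.[O:1]=[CH2:5]>>C[C:6](C)([N:2]1[O:1][CH2:5]1)[CH2:9]C`.

The bond changes can be listed from this alone. C5-N2 forms and N2-O1 forms, which closes the small ring across the former carbonyl group. C5-O1 drops to a single bond. C9-N2 breaks and C6-C9 forms, so the ethyl group passes from nitrogen to the neighbouring carbon. C6-N2 drops to a single bond. C6 ends as a carbon with four carbon or nitrogen neighbours and without hydrogen.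

All of this is written as one step through one saddle point. How high is that saddle point above the two molecules, and how does the number depend on the level at which the energy is evaluated? The geometries were optimised at B3LYP-D3(BJ)/def2-SVP, and the remaining levels are single points on them. A convention is needed at this point: unless something else is named, an energy here is an electronic energy at B3LYP-D3(BJ)/def2-SVP in the gas phase, and a barrier is counted from the separated molecules.

The shifts are taken up ahead of the barriers. For the same functional and basis set without the D3(BJ) term, set against B3LYP-D3(BJ)/def2-SVP, B3LYP/def2-SVP//B3LYP-D3(BJ)/def2-SVP raises the barrier, counted from the separated molecules, by 5.4 kcal/mol, both in electronic energy in the gas phase. Turning to the next level, set against B3LYP-D3(BJ)/def2-SVP, M06-2X/def2-TZVP//B3LYP-D3(BJ)/def2-SVP lowers the barrier, counted from the separated molecules, by 2.0 kcal/mol, both in electronic energy in the gas phase. For the remaining one, set against B3LYP-D3(BJ)/def2-SVP, ωB97M-V/def2-TZVP//B3LYP-D3(BJ)/def2-SVP lowers the barrier, counted from the separated molecules, by 1.4 kcal/mol, both in electronic energy in the gas phase.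

The barriers themselves can then be set side by side: on the geometries optimised at B3LYP-D3(BJ)/def2-SVP, the saddle point's and those of the minima on both sides, the barrier in electronic energy above the separated molecules in the gas phase comes to 75.0 kcal/mol at B3LYP-D3(BJ)/def2-SVP, 80.4 kcal/mol at B3LYP/def2-SVP, 73.1 kcal/mol at M06-2X/def2-TZVP and 73.7 kcal/mol at ωB97M-V/def2-TZVP.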